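`[H]/N=[C:4]1\[C:3](N)=[C:6](C)C[CH:5]1N`

Let us put the bonds on the board before anything else. C5-C6 forms and C5-C4 breaks, and that is the whole list of bonds made and lost. We start from `[H]/N=[C:4]1\[C:3](N)=[C:6](C)C[CH:5]1N`, a five-membered carbon ring in which C4 carries the imine nitrogen, C3 an amino group, C6 a methyl group and C5 a second amino group. We end at `C[C:6]1([C:3](N)=[C:4]=N)C[CH:5]1N`, where C5 and C6 share a three-membered ring with the methylene carbon, and C3 and C4 hang from C6 as a side chain. C5 lets go of C4 and attaches to C6, so the large ring contracts. In the drawings C4-C3 rises to a double bond and C3-C6 drops to a single bond. At the saddle point the reacting atoms form a ring of four atoms, namely C3, C4, C5 and C6.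

Now we want energies, and we have to say what we mean by them: energies are given in electronic energy at B3LYP-D3(BJ)/def2-SVP in the gas phase, unless something else is named, and a barrier is counted from the minimum at the reactant end of the path. The saddle point and the minima on both sides were optimised there, and every other level is a single point on those structures.

How high is the barrier for this contraction, and what does each of the other levels make of it? We take them in turn. At the geometry's own level we have a barrier of 85.3 kcal/mol in electronic energy above the minimum at the reactant end of the path at B3LYP-D3(BJ)/def2-SVP in the gas phase. Leaving the dispersion term out, we get a barrier of 86.0 kcal/mol in electronic energy above the minimum at the reactant end of the path at B3LYP/def2-SVP//B3LYP-D3(BJ)/def2-SVP in the gas phase. Next on the board comes a barrier of 90.7 kcal/mol in electronic energy above the minimum at the reactant end of the path at M06-2X/def2-TZVP//B3LYP-D3(BJ)/def2-SVP in the gas phase. The fourth entry is a barrier of 93.0 kcal/mol in electronic energy above the minimum at the reactant end of the path at ωB97M-V/def2-TZVP//B3LYP-D3(BJ)/def2-SVP in the gas phase.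

What lies at the other end of the path? The product minimum comes with a reaction energy of 47.6 kcal/mol in electronic energy between the minima at the two ends of the path at B3LYP-D3(BJ)/def2-SVP in the gas phase.

Now the shifts, in the same order of levels. Set against B3LYP-D3(BJ)/def2-SVP, B3LYP/def2-SVP//B3LYP-D3(BJ)/def2-SVP moves the barrier, counted from the minimum at the reactant end of the path, by 0.8 kcal/mol, which counts as about the same, both in electronic energy in the gas phase. Set against B3LYP-D3(BJ)/def2-SVP, M06-2X/def2-TZVP//B3LYP-D3(BJ)/def2-SVP raises the barrier, counted from the minimum at the reactant end of the path, by 5.4 kcal/mol, both in electronic energy in the gas phase. Set against B3LYP-D3(BJ)/def2-SVP, ωB97M-V/def2-TZVP//B3LYP-D3(BJ)/def2-SVP raises the barrier, counted from the minimum at the reactant end of the path, by 7.7 kcal/mol, both in electronic energy in the gas phase.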